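In `CC[C:2](C)=[N+:5]=[N-:1].OC[C:7]#[CH:8]>>CC[C@:2]1(C)[N:5]=[N:1][C:7](CO)=[CH:8]1` no bond has to be broken outright, and two have to be made: C2-C8 and N1-C7. As drawn, from left to right, this step is a 1,3-dipolar cycloaddition of a diazo compound to an alkyne. The diazo compound carries its diazo unit on C2, a carbon that also bears a methyl group and an ethyl group and has no hydrogen. Within that unit N5, the central nitrogen, has a formal positive charge, and N1, the terminal nitrogen, has a formal negative charge. The alkyne is propargyl alcohol, a terminal alkyne: C7 bears a hydroxymethyl group, and C8 bears a single hydrogen. The hydroxyl oxygen is attached to the methylene carbon of that group and takes no part in the bond changes as drawn. The drawing also fixes which ends meet: C2, the carbon end of the diazo unit, is joined to C8, the hydrogen-bearing end of the alkyne, and N1, the nitrogen end, is joined to C7, the substituted end. C2-N5 drops to a single bond. C8-C7 is a triple bond in the alkyne and a double bond in the product. N5-N1 is drawn as a double bond on both sides of the arrow. Both reactants are neutral molecules overall, and the product holds all the atoms of both, with nothing split off. What is new in it is a five-membered ring with no formal charge on any atom, in which C2 is a saturated ring carbon and a stereocentre, drawn with one defined configuration. Both barriers are electronic energies in the gas phase, counted from the separated molecules, on geometries from B3LYP-D3(BJ)/def2-SVP. Between B3LYP-D3(BJ)/def2-SVP and ωB97M-V/def2-TZVP this step's barrier moves by +3.9 kcal/mol: from 5.0 kcal/mol to 8.9 kcal/mol. The class's own record, 226 steps computed alike: a median move of +3.7 kcal/mol, eight of ten from +2.8 kcal/mol to +6.4 kcal/mol: this step lies inside that span. In eight of ten or more of these steps the class's median, added to the barrier at B3LYP-D3(BJ)/def2-SVP, gave the barrier at ωB97M-V/def2-TZVP to within 2.7 kcal/mol: on a next step of the class computed alike allow for that much. For this step too the sum came within the allowance: 8.7 kcal/mol, 0.2 kcal/mol from its barrier at ωB97M-V/def2-TZVP.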